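`N#CC[C:1]#[N+:2][S-:6].CC(=O)O[CH:5]=[C:7](C)C`

A methylene group bearing a cyano group sits on C1 of the nitrile sulfide `N#CC[C:1]#[N+:2][S-:6]`, in which C1, N2 and S6 form a chain with a formal positive charge on N2 and a formal negative charge on S6. In the alkene `CC(=O)O[CH:5]=[C:7](C)C`, C5 carries an acetoxy group, attached through its oxygen, and one hydrogen, while C7 carries two methyl groups. The product as drawn is `CC(=O)O[C@@H:5]1[S:6][N:2]=[C:1](CC#N)[C:7]1(C)C`. As drawn, from left to right, this step is a 1,3-dipolar cycloaddition of a nitrile sulfide to an alkene.

Two bonds form: C1-C7 joins the carbon end of the chain to the alkene carbon with the two methyl groups, and S6-C5 joins the sulfur end to the alkene carbon with the acetoxy group. C7-C5 drops to a single bond. C1-N2, drawn as a triple bond in the reactant, is drawn as a double bond in the product. The ring of the product has five members: C5, S6, N2, C1 and C7. Neither formal charge remains in the product. C5 is a stereocentre as drawn, with S6, C7, the acetoxy oxygen and a hydrogen as its four neighbours.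

Barriers are heights above the separated molecules; the barriers told here are electronic energies, all at B3LYP-D3(BJ)/def2-SVP; no structure was relaxed in a solvent model: each such model acts on the gas-phase geometries as they are. In the gas phase this step's barrier is 3.9 kcal/mol; in a conductor-like polarizable continuum model of acetonitrile it is 7.5 kcal/mol; the shift with the change of medium is +3.6 kcal/mol. With 570 steps of this class counted, a median shift of +2.6 kcal/mol is found, and a span of +1.7 kcal/mol to +4.4 kcal/mol for eight of ten; this step belongs to those counted and lies within that span. When a further step of the class is taken up, the barrier in the gas phase plus 2.6 kcal/mol serves as the estimate of the one in the conductor-like model of acetonitrile; that estimate has a margin of 1.8 kcal/mol, the span's greatest distance from the median; the margin tells how well the one medium's barrier can stand in for the other's, nothing on the continuum model's accuracy; with 1.8 kcal/mol of margin on 2.6 kcal/mol, eight cases of ten share the sign of the shift, while its size runs from +1.7 kcal/mol to +4.4 kcal/mol. This step's barrier by the rule is 3.9 kcal/mol plus 2.6 kcal/mol, which is 6.5 kcal/mol, while the conductor-like model of acetonitrile gives 7.5 kcal/mol; the gap, 1.0 kcal/mol, lies inside the margin; the barrier in the gas phase, left as it is, lies 3.6 kcal/mol from the value computed in the conductor-like model of acetonitrile.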